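How close can someone come to this step's barrier and transition state from the drawn structures alone?

Start with what the forecaster could see, and what not. It saw the structures, the bonds that change, the level and the medium; it saw no number of the calculation. The reaction as drawn is `O=C/[CH:8]=[CH:4]/[CH2:6][O:2][C:3](C(Cl)(Cl)Cl)=[NH:7]>>O=C[C@@H:8]([NH:7][C:3](C(Cl)(Cl)Cl)=[O:2])[CH:4]=[CH2:6]`.

As drawn, from left to right, this step is a [3,3]-sigmatropic rearrangement of an allylic imidate to an amide (the Overman type).

Read the left side slowly. N7 is double-bonded to C3, and C3 carries the trichloromethyl group and O2. O2 is joined to C6, C6 to C4, and C4 is double-bonded to C8, which carries the aldehyde group. The chain runs N7, C3, O2, C6, C4, C8, so N7 and C8 are the two ends that meet. On the right side N7-C8 forms and O2-C6 breaks. C3-O2 rises to a double bond and N7-C3 drops to a single bond. C6-C4 rises to a double bond and C4-C8 drops to a single bond.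

Now the forecaster's reasoning. The forecaster reasoned that the trichloromethyl group on C3 should help O2 let go of C6. It reasoned that the aldehyde on C8 should draw N7 toward C8, mistaking C8 for the alkene's electrophilic end, which in this enal is the β carbon, C4. It argued that the product would lose the conjugation of the alkene with the carbonyl and that this loss would raise the barrier. It concluded that these effects would roughly cancel. The forecaster expected N7-C8 to be tight at the transition state because, on that same mistaken premise, the aldehyde should polarize C8. It expected O2-C6 to be somewhat more stretched than N7-C8. Both partial bonds should stand near their midpoint values, and the forecaster judged that the transition state would be central.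

Let us turn to the calculation, with one convention for everything that comes. Throughout, energies are given in electronic energy at ωB97M-V/def2-TZVP//B3LYP-D3(BJ)/def2-SVP in the gas phase and a barrier is counted from the minimum at the reactant end of the path, unless something else is named.

How high is the climb? The calculation gives a 38.4 kcal/mol barrier in electronic energy above the minimum at the reactant end of the path at ωB97M-V/def2-TZVP//B3LYP-D3(BJ)/def2-SVP in the gas phase.

The blind forecast of 26.0 kcal/mol for the barrier in electronic energy above the minimum at the reactant end of the path at ωB97M-V/def2-TZVP//B3LYP-D3(BJ)/def2-SVP in the gas phase was 12.4 kcal/mol too low.

The step as a whole carries a -10.4 kcal/mol reaction energy in electronic energy between the minima at the two ends of the path at ωB97M-V/def2-TZVP//B3LYP-D3(BJ)/def2-SVP in the gas phase.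

Next, the geometry of the two bonds that were drawn as changing. Along the path, the forming bond shows N7-C8 at 1.47 Å at the product end of the path and N7-C8 at 2.18 Å at the transition state.

The forecast of 2.00 Å for N7-C8 was 0.18 Å too short.

For the breaking bond, the optimised structures have O2-C6 at 1.43 Å at the reactant end of the path and O2-C6 at 2.00 Å at the transition state.

The forecast of 2.06 Å for O2-C6 was 0.06 Å too long, which counts as a hit. The guess that O2-C6 would be more stretched than N7-C8 did not hold: N7-C8 is the longer of the two at the transition state.

How far has each bond come at the top of the climb? Here by bond order is meant the Wiberg bond order in the IAO basis, by charge the IAO charge, at B3LYP-D3(BJ)/def2-SVP. The forming and breaking bonds show N7-C8 with a bond order of 0.30 at the transition state and O2-C6 with a bond order of 0.36. Around the ring stand C3-O2 with a bond order of 1.41 and C6-C4 with a bond order of 1.43. Beside them the calculation has N7-C3 with a bond order of 1.54 and C4-C8 with a bond order of 1.46.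

Measured against the two ends of the path, N7-C8 stands at 31% of its change in bond order, and O2-C6 stands at 61% of its change in bond order. At the transition state, N7-C8 is less advanced than O2-C6. The same structure carries a synchronicity of 0.68 at the transition state. The path runs in one stage. The two forming and breaking bonds have made 46% of their change in bond order on average at the transition state.

The blind forecast that the transition state would be central holds: this is a central transition state.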